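Bonds to be made and broken, as the drawing has them: `N#Cc1cccc([C:7]#[N+:1][CH-:4][C:3](C#N)=[CH2:6])c1>>N#Cc1cccc([C:7]2=[N:1][CH:4]=[C:3](C#N)[CH2:6]2)c1`. As drawn, from left to right, this step is a 1,5-electrocyclisation of a C-vinyl nitrile ylide. The one bond to be made is C7-C6, and no bond is drawn as broken outright. The starting molecule is an open chain of five heavy atoms, C7, N1, C4, C3 and C6, with side groups on it. C7 carries a benzene ring, and that ring holds a cyano group meta to C7. C7 is joined to N1 by a triple bond, and N1 carries the formal positive charge. C4, next to N1, holds one hydrogen and carries the formal negative charge. C3 bears a second cyano group and is doubly bonded to C6, the methylene end of the chain. The two chain ends, C7 and C6, are the atoms that have to meet. C7-N1 goes from a triple to a double bond, C4-C3 rises to a double bond, and C3-C6 drops to a single bond. The new C7-C6 bond closes a five-membered ring of C7, N1, C4, C3 and C6, and the formal charges on N1 and C4 are gone. C7 now has three neighbours, the benzene ring, N1 and C6, and C6 is a ring methylene between C7 and C3.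

Electronic energies in the gas phase, barriers from the reactant at its lowest located minimum; both levels on geometries from B3LYP-D3(BJ)/def2-SVP. The barrier of this step: 12.3 kcal/mol at B3LYP-D3(BJ)/def2-SVP; 11.4 kcal/mol at B3LYP-D3(BJ)/def2-TZVP; the move, -0.9 kcal/mol. The moves of 145 steps computed alike in its class have the median -0.6 kcal/mol; eight of ten of those steps lie between -1.0 kcal/mol and -0.4 kcal/mol: this step lies inside that span. An estimate for a next step of the class computed alike: its barrier at B3LYP-D3(BJ)/def2-SVP and the class's median on top, 0.4 kcal/mol either way, for the barrier at B3LYP-D3(BJ)/def2-TZVP; eight of ten or more of the counted steps bear that out. The bare distance between this step's two barriers is 0.9 kcal/mol; the sum with the median, 11.7 kcal/mol, is 0.3 kcal/mol off, within the allowance. This step belongs to the 145 steps counted.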